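`C/[N:4]=[N+:3](\C)[N-:6]C(=O)C(F)(F)F.C1CC1[C:1]#[CH:5]>>C[N:4]1[N:3](C)[N:6](C(=O)C(F)(F)F)[C:1](C2CC2)=[CH:5]1`

`COC(=O)[N-:6]/[N+:3](C)=[N:4]/C.C1CC1[C:1]#[CH:5]>>COC(=O)[N:6]1[N:3](C)[N:4](C)[CH:5]=[C:1]1C1CC1`

The pair shown is made of two reactions of a single class: from left to right as drawn, a 1,3-dipolar cycloaddition of an azimine to an alkyne each time.

The trifluoroacetyl member and the methoxycarbonyl member share one alkyne on the left-hand side, with a three-membered carbon ring on C1 and a hydrogen on C5, and beside it a chain of three nitrogen atoms, N4, N3 and N6. In that chain a methyl group stands on N4 and another on N3, N4-N3 is a double bond, N3 carries a formal positive charge and N6 a formal negative charge. The right-hand side of each member is one molecule with a five-membered ring of N4, N3, N6, C1 and C5, and it carries no formal charges. Two bonds are new there: N4-C5 and N6-C1. No bond between the labelled atoms is gone; N4-N3 drops to a single bond, and the triple bond C5-C1 drops to a double bond. The one changed group stands on N6, an atom whose bonds change. In the trifluoroacetyl member it is a trifluoroacetyl group, in the methoxycarbonyl member a methoxycarbonyl group; the carbonyl carbon of each is bonded directly to N6, and it carries a trifluoromethyl group in the one and a methoxy group in the other. On the left-hand side N6 is the end of the chain, bonded to N3 and this group. On the right-hand side N6 is a ring atom, bonded to N3, C1 and this group.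

Both reaction energies are defined alike: the difference between the separate, relaxed molecules of the two sides, with the left-hand side subtracted; a difference of 1.0 kcal/mol or less is too close to call; above that, the lower reaction energy is the more negative or less positive one; the structures of reactants and products were optimised once, at B3LYP-D3(BJ)/def2-SVP, and both levels use them; neither the kind of energy nor the medium changes: each number is an electronic reaction energy in the gas phase.

At M06-2X/def2-TZVP, -58.7 kcal/mol is computed as the reaction energy of the trifluoroacetyl member, -60.7 kcal/mol as that of the methoxycarbonyl member; the difference comes to 2.0 kcal/mol, and the lower value belongs to the methoxycarbonyl member.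

The reaction energies at ωB97M-V/def2-TZVP are -62.0 kcal/mol (the trifluoroacetyl member) and -62.6 kcal/mol (the methoxycarbonyl member): a difference of 0.6 kcal/mol, too close to call.

The methoxycarbonyl member's reaction energy less the trifluoroacetyl member's equals the energy of an exchange on paper, in which the methoxycarbonyl member's reaction runs forwards and the trifluoroacetyl member's backwards.

Putting ωB97M-V/def2-TZVP in place of M06-2X/def2-TZVP shifts the trifluoroacetyl member's reaction energy by -3.3 kcal/mol and the methoxycarbonyl member's by -1.9 kcal/mol; the difference reads -2.0 kcal/mol at M06-2X/def2-TZVP and -0.6 kcal/mol at ωB97M-V/def2-TZVP and so changes by 1.4 kcal/mol.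

Within the class (570 counted pairs from 377 reactions), the median sizes are 2.8 kcal/mol for the shift of a reaction energy and 0.3 kcal/mol for the change of a difference; in eight pairs out of ten the change stays at 0.7 kcal/mol or less; ranking is possible at M06-2X/def2-TZVP for 473 pairs: at ωB97M-V/def2-TZVP the ranking comes out the same in 444, opposite in none, too close to call in 29; this pair is part of that count.

If the pair is a new one of this class, take the difference at ωB97M-V/def2-TZVP to be its value at M06-2X/def2-TZVP: within 0.7 kcal/mol of that value eight times out of ten; the ranking is kept in 444 of 473 ranked pairs; single reaction energies are shifted at least twice as much, 2.8 kcal/mol against 0.3 kcal/mol in the median; the 0.7 kcal/mol reflects how the differences scatter, not how accurate either level is.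

In this pair the difference changes by 1.4 kcal/mol, outside the rule's 0.7 kcal/mol; the methoxycarbonyl member lies lower at M06-2X/def2-TZVP, while at ωB97M-V/def2-TZVP no lower member can be named.

How often such an estimate holds was counted on some computed cases of the class; for further cases it may hold less often.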